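Two groups sit on adjacent carbons of one five-membered ring in the reaction as drawn, `C[B:8](C)[C@@H:5]1[CH:6]=[CH:1][CH:4]=[C:7]1c1ccc(C#N)cc1>>C[B:8](C)[C@:7]1(c2ccc(C#N)cc2)[CH:5]=[CH:6][CH:1]=[CH:4]1`. As drawn, from left to right, this step is a [1,5]-sigmatropic shift of a boryl group around a cyclopentadiene ring. The reactant `C[B:8](C)[C@@H:5]1[CH:6]=[CH:1][CH:4]=[C:7]1c1ccc(C#N)cc1` is a cyclopentadiene whose five ring carbons run C5, C6, C1, C4, C7 and back to C5. C5 is the one saturated ring carbon: it bears a hydrogen and a dimethylboryl group, whose boron is B8. Its neighbour C7 is an alkene carbon with no hydrogen, and its substituent is a phenyl ring with a cyano group para to the point of attachment. The other neighbour of C5 is C6, which bears a hydrogen, as do C1 and C4. The ring double bonds of the reactant are C1-C6 and C7-C4, and a single bond, C4-C1, joins them. Between the two structures, B8-C5 breaks and B8-C7 forms. Around the ring, C7-C4 drops to a single bond and C1-C6 drops to a single bond, while C5-C6 rises to a double bond and C4-C1 rises to a double bond. In the product `C[B:8](C)[C:7]1(c2ccc(C#N)cc2)[CH:5]=[CH:6][CH:1]=[CH:4]1`, C7 is the saturated ring carbon and bears both the boron and the aryl group. C5 is now an alkene carbon that bears its hydrogen. The boron keeps its two methyl groups and has one ring carbon as its third substituent, as it has in the reactant. Gas phase, electronic energies, barriers from the reactant at its lowest located minimum; the geometries come from B3LYP-D3(BJ)/def2-SVP. At M06-2X/def2-TZVP this step's barrier is 7.5 kcal/mol, at ωB97M-V/def2-TZVP 7.5 kcal/mol: a move by 0.0 kcal/mol. Its class, 44 steps computed alike, has a median of +0.6 kcal/mol for that change, with eight of ten from 0.0 kcal/mol to +0.9 kcal/mol: this step lies at the lower edge of that span. The barrier at M06-2X/def2-TZVP with the class's median added came within 0.6 kcal/mol of the barrier at ωB97M-V/def2-TZVP in eight of ten or more of these steps: allow for as much on a next step of the class. On this step itself 7.5 kcal/mol with the median added gives 8.1 kcal/mol, 0.6 kcal/mol from the 7.5 kcal/mol at ωB97M-V/def2-TZVP: within that allowance; with nothing added the two barriers lie 0.0 kcal/mol apart; this step is one of the 44 steps counted.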